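`C[n:6]1[n:1][n:4][c:8](-c2cc(F)cc(F)c2)[n:3]1`

The ring has five members, four nitrogen atoms and one carbon atom. The methyl group sits on N6, which is bonded to N1 and N3, and a phenyl ring bearing two fluorine atoms sits on C8, which is bonded to N3 and N4. N1, N3 and N4 carry no substituent, and N1 is bonded to N4. The reaction as drawn is `C[n:6]1[n:1][n:4][c:8](-c2cc(F)cc(F)c2)[n:3]1>>C[N-:6][N+:3]#[C:8]c1cc(F)cc(F)c1.[N:1]#[N:4]`. Read from its two sides, C8-N4 and N6-N1 break, N1 and N4 leave as dinitrogen, and N6, N3 and C8 stay joined as a chain with the methyl group at one end and the aryl ring at the other. The step drawn here, read from left to right, is a loss of dinitrogen from a 2,5-disubstituted tetrazole to a nitrile imine. The forecaster reasoned that the strong triple bond of dinitrogen would repay part of the cost. It reasoned that the ring would give up its own stabilization and that the remaining chain would be a high-energy dipole with separated charges. The methyl group and the aryl ring should offer that dipole only slight help. The forecaster concluded that one dinitrogen would not pay for both costs, so the step should be uphill in electronic energy. The forecaster expected the saddle point to keep partial bonding in both breaking bonds. It expected dinitrogen to lack its full triple-bond stabilization at that point, so the saddle point should lie above both reactant and products. The height of that saddle point needs stated terms: the level is ωB97M-V/def2-TZVP//B3LYP-D3(BJ)/def2-SVP in the gas phase and the energies are given in electronic energy, unless something else is named; a barrier is counted from the reactant at its lowest located minimum. On those terms the calculation arrives at a barrier of 52.6 kcal/mol in electronic energy above the reactant at its lowest located minimum at ωB97M-V/def2-TZVP//B3LYP-D3(BJ)/def2-SVP in the gas phase. The blind forecast of 40.0 kcal/mol for the barrier in electronic energy above the reactant at its lowest located minimum at ωB97M-V/def2-TZVP//B3LYP-D3(BJ)/def2-SVP in the gas phase was 12.6 kcal/mol too low. The same saddle point can also be counted from the minimum that the path itself reaches on the reactant side. That count yields a barrier of 52.6 kcal/mol in electronic energy above the minimum at the reactant end of the path at ωB97M-V/def2-TZVP//B3LYP-D3(BJ)/def2-SVP in the gas phase. The level of theory comes next, with the geometries kept as they are. On the geometries optimised at B3LYP-D3(BJ)/def2-SVP, the saddle point's and those of the minima on both sides, the barrier in electronic energy above the reactant at its lowest located minimum in the gas phase comes to 44.6 kcal/mol at B3LYP-D3(BJ)/def2-SVP, 43.5 kcal/mol at B3LYP-D3(BJ)/6-31G(d), 40.9 kcal/mol at B3LYP-D3(BJ)/def2-TZVP, 51.4 kcal/mol at M06-2X/def2-TZVP and 52.6 kcal/mol at ωB97M-V/def2-TZVP. Each of these values can be set against the level of the geometries themselves. Staying with the same functional, in electronic energy in the gas phase, the change from B3LYP-D3(BJ)/def2-SVP to B3LYP-D3(BJ)/6-31G(d)//B3LYP-D3(BJ)/def2-SVP lowers the barrier, counted from the reactant at its lowest located minimum, by 1.1 kcal/mol. A further basis set on that functional brings a shift of its own: in electronic energy in the gas phase, the change from B3LYP-D3(BJ)/def2-SVP to B3LYP-D3(BJ)/def2-TZVP//B3LYP-D3(BJ)/def2-SVP lowers the barrier, counted from the reactant at its lowest located minimum, by 3.7 kcal/mol. Changing the functional as well, in electronic energy in the gas phase, the change from B3LYP-D3(BJ)/def2-SVP to M06-2X/def2-TZVP//B3LYP-D3(BJ)/def2-SVP raises the barrier, counted from the reactant at its lowest located minimum, by 6.8 kcal/mol. Where the step leads comes last. The path shows a reaction energy in electronic energy between the minima at the two ends of the path at B3LYP-D3(BJ)/def2-SVP in the gas phase that comes to 25.9 kcal/mol. The path also carries a reaction energy in electronic energy between the minima at the two ends of the path at ωB97M-V/def2-TZVP//B3LYP-D3(BJ)/def2-SVP in the gas phase that comes to 28.4 kcal/mol. The step has a reaction energy in electronic energy between the separate, relaxed molecules of the two sides at ωB97M-V/def2-TZVP//B3LYP-D3(BJ)/def2-SVP in the gas phase that comes to 29.5 kcal/mol. The blind forecast of 18.0 kcal/mol for the reaction energy in electronic energy between the separate, relaxed molecules of the two sides at ωB97M-V/def2-TZVP//B3LYP-D3(BJ)/def2-SVP in the gas phase was 11.5 kcal/mol too low.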